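Which end of the azide `CS(=O)(=O)[N:5]=[N+:7]=[N-:9]` bonds to the substituted carbon of the alkene `C[CH:8]=[CH2:2]`?

I lay out the atoms. N5 carries the sulfonyl group. N7 is the middle nitrogen. N9 is the terminal nitrogen. C8 carries the methyl group. C2 is the methylene end.

Two pairings exist, and I write both down. Pairing one is `CS(=O)(=O)[N:5]=[N+:7]=[N-:9].C[CH:8]=[CH2:2]>>CS(=O)(=O)[N:5]1[N:7]=[N:9][C@H:8](C)[CH2:2]1`. Here N5-C2 forms and N9-C8 forms. I call it by its plain name, the substituted carbon at terminal nitrogen path. The ring it closes is `C[C@@H:8]1[CH2:2][N:5](S(C)(=O)=O)[N:7]=[N:9]1`. I walk round that ring: N5, N7, N9, then C8 with its methyl group, then C2, and back to N5. The methyl-bearing carbon is bonded to N9.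

Pairing two is `CS(=O)(=O)[N:5]=[N+:7]=[N-:9].C[CH:8]=[CH2:2]>>CS(=O)(=O)[N:5]1[N:7]=[N:9][CH2:2][C@@H:8]1C`. Here N5-C8 forms and N9-C2 forms. This is the substituted carbon at substituted nitrogen path. Its ring is `C[C@H:8]1[CH2:2][N:9]=[N:7][N:5]1S(C)(=O)=O`. Now the walk goes N5, N7, N9, C2, C8, and back to N5. The methyl-bearing carbon is bonded to N5, the atom with the sulfonyl group.

Each ring holds five atoms: three nitrogens and two carbons. In each, N5-N7 drops to a single bond. C2-C8 drops to a single bond as well. The fork is clear, and I commit to it.

One convention comes in here: the bond orders are of Wiberg's kind, in the IAO basis and the charges are IAO charges, at B3LYP-D3(BJ)/def2-SVP.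

Now the open questions. Where does the charge lie on the alkene carbons at each transition state? Which path has the lower barrier? Do the two reaction energies differ? How evenly do the two new bonds grow on each path?

I follow the substituted carbon at terminal nitrogen path to its transition state. The reacting atoms there form a ring of five atoms. Its alkene carbons show C2 with a charge of -0.24 e at the transition state of the substituted carbon at terminal nitrogen path and C8 with a charge of -0.11 e.

I turn to the substituted carbon at substituted nitrogen path. Its reacting atoms also form a ring of five atoms at the transition state. Its alkene carbons show C8 with a charge of -0.05 e at the transition state of the substituted carbon at substituted nitrogen path and C2 with a charge of -0.29 e.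

Where do these two saddle points stand on their paths? The transition state is early in both paths.

Now I need energies, and I fix their meaning: the setting, unless another is named: electronic energy, ωB97M-V/def2-TZVP//B3LYP-D3(BJ)/def2-SVP, the gas phase, with a barrier measured from the separated molecules. Both paths start from the same separated molecules, one common zero. I compare the two heights directly: going from the substituted carbon at substituted nitrogen path to the substituted carbon at terminal nitrogen path raises the barrier in electronic energy above the separated molecules at ωB97M-V/def2-TZVP//B3LYP-D3(BJ)/def2-SVP in the gas phase by 1.3 kcal/mol, from 18.1 kcal/mol to 19.4 kcal/mol. That gives the verdict: the substituted carbon at substituted nitrogen path is favoured over the substituted carbon at terminal nitrogen path, of the paths computed.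

Next, the two rings. The reaction energy in electronic energy between the separate, relaxed molecules of the two sides at ωB97M-V/def2-TZVP//B3LYP-D3(BJ)/def2-SVP in the gas phase on the substituted carbon at substituted nitrogen path, -31.2 kcal/mol, and that on the substituted carbon at terminal nitrogen path, -31.4 kcal/mol, are about the same.

I go back to the saddle points and take one question at a time. What do the two share? The two paths are about the same in the mean share of their change in bond order that the two forming bonds have made and the charge on N9, all at the transition state. What about the nitrogen with the sulfonyl group? The charge on N5 at the transition state of the substituted carbon at terminal nitrogen path, -0.46 e, is more positive than that at the transition state of the substituted carbon at substituted nitrogen path, -0.49 e. And how even is the bond making? The synchronicity at the transition state of the substituted carbon at terminal nitrogen path, 0.96, is larger than that at the transition state of the substituted carbon at substituted nitrogen path, 0.85.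

One check remains, with the method used for the geometries. In that calculation, the barrier in electronic energy above the separated molecules at B3LYP-D3(BJ)/def2-SVP in the gas phase on the substituted carbon at substituted nitrogen path, 11.0 kcal/mol, is lower than that on the substituted carbon at terminal nitrogen path, 12.7 kcal/mol.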